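In `C[C:6]#[N+:5][CH-:2]/[C:3](C1CCC1)=[N:9]/C>>C[c:6]1[n:5][cH:2][c:3](C2CCC2)[n:9]1C` one bond has to be made, C6-N9, and no bond has to be broken. As drawn, from left to right, this step is a ring closure of a C-imidoyl nitrile ylide to an imidazole. The reactant, `C[C:6]#[N+:5][CH-:2]/[C:3](=[N:9]/C)C1CCC1`, is an open chain with the atoms C6, N5, C2, C3 and N9 in that sequence, a formal positive charge on N5 and a formal negative charge on C2. C6 and N9 stand at the two ends of this chain. C6 is triply bonded to N5 and carries a methyl group. C2 carries one hydrogen and links N5 to C3. C3 carries a cyclobutyl group and is doubly bonded to N9, and N9 carries the second methyl group. The product, `C[c:6]1[n:5][cH:2][c:3](C2CCC2)[n:9]1C`, is a five-membered ring of three carbons and two nitrogens, with no formal charge on any atom. In it, N9 is bonded to three carbons: C3, C6 and its methyl carbon; N5 is bonded to two, C2 and C6. In a Kekulé drawing of the product, C2-C3 rises to a double bond and C3-N9 drops to a single bond, while C6-N5, a triple bond in the reactant, is a double bond. All energies are electronic energies in the gas phase; the geometries come from B3LYP-D3(BJ)/def2-SVP and stay the same at both levels; a reaction energy is the difference between the reactant and the product, each at its lowest located minimum. At M06-2X/def2-TZVP this step's reaction energy is -67.9 kcal/mol; at ωB97M-V/def2-TZVP it is -69.6 kcal/mol; that is a shift of -1.7 kcal/mol. Over 43 counted steps of this class, the shift has its median at -1.8 kcal/mol; -2.5 kcal/mol to -1.3 kcal/mol holds eight of ten; this step, one of those counted, lies inside that span. On a further step of the class, the class's rule gives its reaction energy at ωB97M-V/def2-TZVP as the one at M06-2X/def2-TZVP less 1.8 kcal/mol; the margin is 0.7 kcal/mol (how far the span above reaches from its median); that margin is on the change of level alone. For this step the rule yields -67.9 kcal/mol less 1.8 kcal/mol, that is -69.7 kcal/mol; the value computed at ωB97M-V/def2-TZVP is -69.6 kcal/mol; 0.1 kcal/mol apart, inside the margin.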